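Read from the structures as drawn, the step is `c1cncc([C:4](/[CH:5]=[CH:8]/COC[CH:9]=[CH2:3])=[CH2:7])c1>>c1cncc([C:4]2=[CH:5][C@@H:8]3COC[C@H:9]3[CH2:3][CH2:7]2)c1`. A pyridine ring sits on C4, the internal carbon of a conjugated unit that runs C7, C4, C5, C8. C7 is a methylene end, and C5 and C8 share a trans double bond. C8 bears a chain of a methylene group, an ether oxygen and a second methylene group, and this chain leads to C9. C9 and C3 share the terminal double bond, with C3 as the second methylene end. Two bonds form: C8-C9 and C7-C3. In the same step C5-C4 rises to a double bond, C8-C5 drops to a single bond, C4-C7 drops to a single bond and C9-C3 drops to a single bond. The product as drawn holds a five-membered ring with the oxygen in it, fused to a six-membered carbocycle that carries the pyridine ring.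

The step drawn here, read from left to right, is an intramolecular Diels-Alder reaction. Bond orders are Wiberg bond orders in the IAO basis and charges are IAO charges.

The forecaster reasoned that neither partner had any electronic activation. It thought that the pericyclic cost would govern the barrier. The forecaster argued that the tether would lower that cost somewhat. It judged that closing the five-membered ring and forming the trans ring fusion would raise it. The pyridine ring on C4 was thought to give modest stabilisation. These terms were expected to fix the size of the barrier. The short tether should hold C8 and C9 close, and C8-C9 should therefore change before C7-C3. The forecaster pictured a central transition state, with both forming bonds partly developed. The whole path should run in one stage, through a single transition state.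

Unless something else is named, an energy here is an electronic energy at B3LYP-D3(BJ)/def2-SVP in the gas phase, and a barrier is counted from the minimum at the reactant end of the path.

Where does the transition state lie on the path? The transition state comes at 45% of the stretch of the path in which the bonds change. Attention belongs on C8-C9 and C7-C3 here: at 45% of the stretch of the path in which the bonds change the electronic energy at B3LYP-D3(BJ)/def2-SVP in the gas phase is 18.8 kcal/mol above the minimum at the reactant end of the path, with C8-C9 at 2.23 Å (bond order 0.31), C7-C3 at 2.30 Å (0.36). The step has a barrier in electronic energy above the minimum at the reactant end of the path at B3LYP-D3(BJ)/def2-SVP in the gas phase that comes to 18.8 kcal/mol. Alongside it stands a barrier in electronic energy above the minimum at the reactant end of the path at ωB97M-V/def2-TZVP//B3LYP-D3(BJ)/def2-SVP in the gas phase that comes to 23.8 kcal/mol. The blind forecast of 28.0 kcal/mol for the barrier in electronic energy above the minimum at the reactant end of the path at B3LYP-D3(BJ)/def2-SVP in the gas phase was 9.2 kcal/mol too high. Concerning the place of the saddle point on the path, the blind forecast that the transition state would be central does not hold: judged by how far the bond changes have come, the transition state is early.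

Do the two forming bonds change together or one after the other? The forecast that C8-C9 would change before C7-C3 along the path does not hold: along the path C7-C3 and C8-C9 change together. For the individual bonds, C7-C3 reaches half of its change at 54% of the stretch of the path in which the bonds change, and C8-C9 reaches half of its change at 57% of that stretch. As for the form of the path, the blind forecast that the path would run in one stage holds: the path runs in one stage.

The atoms to look at now are C8, C9, C7 and C3: at 100% of the stretch of the path in which the bonds change the electronic energy at B3LYP-D3(BJ)/def2-SVP in the gas phase is 25.7 kcal/mol below the minimum at the reactant end of the path, with C8-C9 at 1.64 Å (bond order 0.91), C7-C3 at 1.65 Å (0.96). The point at 100% of that stretch is not the path's end: its energy stands 11.5 kcal/mol above the minimum at the product end of the path. The calculation gives a -37.2 kcal/mol reaction energy in electronic energy between the minima at the two ends of the path at B3LYP-D3(BJ)/def2-SVP in the gas phase.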